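`[CH2:5]1[CH2:2][CH2:6][CH2:3][N:7]([CH2:1]N2C(C(=O)c3c2ccc(NC(=O)/N=C/c2c(Cl)cccc2)c3)=O)[CH2:4]1`

A single methylene, C1, hangs off N7 and ties the saturated ring to the ring nitrogen of an isatin core, whose benzene ring carries a urea-type chain ending in an imine and a chlorophenyl group. You asked how that saturated ring moves, and here is the molecule: `[CH2:5]1[CH2:2][CH2:6][CH2:3][N:7]([CH2:1]N2C(C(=O)c3c2ccc(NC(=O)/N=C/c2c(Cl)cccc2)c3)=O)[CH2:4]1`. The moving part is the ring itself: N7 bonds to C3 and C4, these lead on to C6 and C5, and C2 sits opposite N7. Its carbons carry only hydrogens, and N7 holds the sole substituent. No bond forms or breaks: this is a piperidine ring leaving its chair. Which way does C1 point on N7 at the start? Where does the ring come to rest after the climb? How does N7 itself reshape along the way? And how much energy does the trip cost? The origin of geometries and energies is a neural network potential, OrbMol v2. From the chair the ring passes to a twist-boat. The chair is the one in which C1 on N7 is equatorial. The total pucker of the ring is 0.57 Å in the chair, 0.58 Å at the top and 0.73 Å in the twist-boat. The potential imitates ωB97M-V with def2-TZVPD. At the top the sum of the three bond angles at N7 comes to 354°; it is about 340° in the chair and about 350° in the twist-boat. Now for the energies. The scale is gas-phase electronic energy, from the first minimum. Out of the chair, the ring makes a climb of 12.1 kcal/mol to the saddle point. The path was followed from one initial conformer. The end lies 8.1 kcal/mol above the start, and the twist-boat faces a barrier of 4.0 kcal/mol for the way back. This is the first leg of a ring inversion; the way on to the other chair was not computed.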